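The question is which bonds change in the step `C=C/[CH:2]=[N+:3](/C)[CH2-:6].COCC[C:8]#[CH:5]>>C=C[C@@H:2]1[N:3](C)[CH2:6][C:8](CCOC)=[CH:5]1`, and how its barrier stands between two kinds of calculation and among the steps of its class. In the ylide `C=C/[CH:2]=[N+:3](\[CH2-:6])C`, C2 bears a vinyl group and one hydrogen and is joined by a double bond to N3, which bears a methyl group and the formal positive charge. N3 is also bonded to C6, a methylene end with the formal negative charge. In the alkyne `[CH:5]#[C:8]CCOC`, C5 is the terminal carbon with one hydrogen, and C8 bears a methoxyethyl chain. The step drawn here, read from left to right, is a 1,3-dipolar cycloaddition of an azomethine ylide to an alkyne. Two bonds form, C2-C5 and C6-C8: the vinyl-bearing carbon of the ylide joins the terminal alkyne carbon, and the methylene end joins the chain-bearing carbon. C2-N3 drops to a single bond, and C5-C8 drops from a triple to a double bond. The product `C=C[C@H:2]1[CH:5]=[C:8](CCOC)[CH2:6][N:3]1C` holds a new ring of five atoms, in which C2 is a stereocentre bearing the vinyl group and N3 is a neutral amine nitrogen.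

Geometries from B3LYP-D3(BJ)/def2-SVP; on them electronic energies in the gas phase, barriers from the separated molecules. This step's barrier is 5.0 kcal/mol at M06-2X/def2-TZVP and 4.3 kcal/mol at ωB97M-V/def2-TZVP: it moves by -0.7 kcal/mol. In its class the 209 steps computed alike have a median move of -0.7 kcal/mol; eight of ten are found in the span from -1.1 kcal/mol to -0.4 kcal/mol: this step lies inside that span. Take what M06-2X/def2-TZVP gives for the barrier of a next step computed alike, add the class's median, and the result estimates the ωB97M-V/def2-TZVP barrier within an allowance of 0.4 kcal/mol: in eight of ten cases or more a counted step stayed within the allowance. This step's own barriers, 5.0 kcal/mol at M06-2X/def2-TZVP and 4.3 kcal/mol at ωB97M-V/def2-TZVP, differ by 0.7 kcal/mol; the median puts the sum at 4.3 kcal/mol, a distance of 0.0 kcal/mol: within the allowance. This step is itself among the 209 steps counted.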